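Which bonds have to be made and broken in `O=C(C(F)(F)F)[C@@H:8]([F:5])[CH2:2][SiH3:3]>>O=C(C(F)(F)F)[CH:8]=[CH2:2].[F:5][SiH3:3]`, and how high is the barrier of this step?

Si3-F5 has to form, and Si3-C2 and C8-F5 have to break. The step drawn here, read from left to right, is a four-centre beta-elimination of a 2-substituted ethylsilane. The reactant, `O=C([C@@H:8]([F:5])[CH2:2][SiH3:3])C(F)(F)F`, is a ketone: its carbonyl carbon bears a trifluoromethyl group on one side and C8 on the other. C8 is a stereocentre and carries F5, one hydrogen and C2. C2 is a methylene carbon linked to Si3, and Si3 carries three hydrogens. The fluorine and the silyl group stand on neighbouring carbons, and F5 has to pass from carbon to silicon. One molecule becomes two. In `[CH2:2]=[CH:8]C(=O)C(F)(F)F`, C2-C8 rises to a double bond, C2 is a methylene end, and C8 bears one hydrogen beside the carbonyl carbon. In `[F:5][SiH3:3]`, Si3 bears F5 in place of C2.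

Barriers from the reactant at its lowest located minimum, in electronic energy, in the gas phase, on geometries optimised at B3LYP-D3(BJ)/def2-SVP. The barrier of this step: 36.9 kcal/mol at B3LYP-D3(BJ)/def2-SVP; 33.2 kcal/mol at B3LYP-D3(BJ)/def2-TZVP; the move, -3.7 kcal/mol. That move has a median of -2.5 kcal/mol in its class (114 steps computed alike) and runs from -4.6 kcal/mol to -1.9 kcal/mol in eight of ten: this step lies inside that span. What to allow for on a next step of this class computed alike: 2.1 kcal/mol around the barrier at B3LYP-D3(BJ)/def2-SVP with the class's median added, as in eight of ten or more of these steps. This step's own barriers, 36.9 kcal/mol at B3LYP-D3(BJ)/def2-SVP and 33.2 kcal/mol at B3LYP-D3(BJ)/def2-TZVP, differ by 3.7 kcal/mol; with the median added the sum reads 34.4 kcal/mol and misses by 1.2 kcal/mol: within the allowance. This step does not belong to the 114 steps counted.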